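`CC(C)[C@H:7]([C:8]#[CH:2])[O:6][CH:4]=[CH2:5]`

Three groups and one hydrogen sit on the stereocentre C7, the most substituted of the reacting atoms as drawn: `CC(C)[C@H:7]([C:8]#[CH:2])[O:6][CH:4]=[CH2:5]>>CC(C)[CH:7]=[C:8]=[CH:2][CH2:5][CH:4]=[O:6]`. As drawn, from left to right, this step is a propargyl Claisen-type [3,3]-sigmatropic rearrangement to an allene. The three groups on C7 are an isopropyl group, an ethynyl group and a vinyloxy group. The reactant `[CH:2]#[C:8][C@H:7]([O:6][CH:4]=[CH2:5])C(C)C` is an open-chain ether, and its oxygen, O6, links C7 to the vinyl group. In that vinyl group, C4 is bonded to O6 and bears one hydrogen, while C5 is a methylene end. In the ethynyl group, C8 is the inner alkyne carbon, bonded to C7 and bearing no hydrogen, while C2 is the terminal alkyne carbon and bears one hydrogen. The isopropyl group is the one substituent on the reacting atoms that is larger than a hydrogen and lies outside them; C4, C5 and C2 carry hydrogen alone beyond their links within the chain. The six reacting atoms run in an unbranched sequence: C5, C4, O6, C7, C8, C2. The two ends of this sequence are C5 and C2, and the step joins them. C5-C2 forms, giving the one new carbon-carbon bond of the step. O6-C7 breaks, which is the one bond lost. The remaining four bonds of the sequence each change order. C4-O6 rises to a double bond, and C5-C4 drops to a single bond. C7-C8 rises to a double bond, and C8-C2 drops to a double bond. The product `CC(C)[CH:7]=[C:8]=[CH:2][CH2:5][CH:4]=[O:6]` is an open chain, as the reactant is. Its allene unit consists of C7, C8 and C2, with C8 at the centre. C7 keeps the isopropyl group and its hydrogen. C2 keeps its hydrogen and now bears C5. C5 is a methylene group that connects the allene unit to C4. C4 is now an aldehyde carbon, and O6, the ether oxygen of the reactant, is its carbonyl oxygen. The product as drawn carries no stereo mark at C7. At the saddle point, the reacting atoms form a ring of six atoms. How far a bond has come means the share that it has made of its change in Wiberg bond order between the path's two ends; energies are electronic, at B3LYP-D3(BJ)/def2-SVP, in the gas phase, counted from the minimum at the reactant end of the path. The step has a barrier of 26.0 kcal/mol and a reaction energy of -23.3 kcal/mol. The saddle point in numbers: C5-C2 2.24 Å (bond order 0.31) and O6-C7 1.82 Å (bond order 0.50). On the mean the two forming and breaking bonds have come 39% of their way at the saddle point; the 120 steps of its class computed alike show a median of 38%, eight of ten between 32% and 41%: this step lies inside that span. These steps split at their median reaction energy, -24.9 kcal/mol: the more downhill half has its saddle points at a median of 37%, the other half at 40%: in this class the bonds have come less far at the saddle points of the more downhill steps; this step is of the less downhill half. Its class beside two others computed alike, in the order of their median reaction energies; each gives that median and the median of how far the bonds have come at the saddle points: a 1,3-dipolar cycloaddition of an azomethine ylide to an alkene, 258 steps: -43.0 kcal/mol, 27%; this step's class, 120 steps: -24.9 kcal/mol, 38%; a [1,7]-sigmatropic hydrogen shift, 67 steps: -3.7 kcal/mol, 49%.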